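`O=c1o[c:6](-c2ccccc2)[cH:4][cH:2][cH:1]1.OC[C:8]#[CH:5]>>O=C1O[C@:6]2(c3ccccc3)[CH:4]=[CH:2][C@H:1]1[CH:5]=[C:8]2CO`

`O=c1o[c:6](-c2ccccc2)[cH:4][cH:2][cH:1]1.[CH:5]#[CH:8]>>O=C1O[C@@:6]2(c3ccccc3)[CH:4]=[CH:2][C@@H:1]1[CH:5]=[CH:8]2`

Taken from left to right as drawn, the one reaction is a Diels-Alder reaction of a 2-pyrone with an alkyne and so is the other.

The two structures differ in one group, the substituent on C8: a hydroxymethyl group in the hydroxymethyl member, a hydrogen atom in the hydrogen member. The left-hand side of each reaction holds the same pyrone, with a phenyl group on C6, and an alkyne whose triple bond joins C5 and C8. The right-hand side of each holds one bridged bicyclic lactone.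

That lactone has two bonds that the left-hand side lacks, C1-C5 and C6-C8, and the drawing shows no link between two atoms gone. Within the pyrone ring, C2-C4 rises to a double bond, while C1-C2 and C4-C6 each drop to a single bond. C5-C8, triple on the left-hand side, is a double bond on the right-hand side. C1 and C6 are the bridgeheads of the product, linked by three paths: through the carbonyl carbon and the ring oxygen, through C2 and C4, and through C5 and C8.

In the hydroxymethyl member the changed group stands directly on C8, an atom whose bonds change, on both sides of the reaction; its methylene carbon is the atom attached to C8, and its hydroxyl oxygen is attached to that methylene carbon. On the right-hand side C8 is bonded to C6 and C5. In the hydrogen member a hydrogen atom holds that same place on C8 on both sides.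

Which member has the lower, that is the more negative, reaction energy is said only for differences above 1.0 kcal/mol; right-hand side less left-hand side, taken between the separate, relaxed molecules of the two sides: that is either member's reaction energy; the four reaction energies are electronic energies, computed for the gas phase; the four numbers rest on the structures optimised at B3LYP-D3(BJ)/def2-SVP.

The hydroxymethyl member has a reaction energy of -23.3 kcal/mol at B3LYP/def2-SVP, the hydrogen member one of -25.1 kcal/mol; the two differ by 1.8 kcal/mol, with the hydrogen member the lower.

At B3LYP-D3(BJ)/def2-SVP the reaction energy of the hydroxymethyl member is -33.9 kcal/mol and that of the hydrogen member -32.6 kcal/mol: a difference of 1.3 kcal/mol, and the hydroxymethyl member lies lower.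

The hydrogen member's reaction energy less the hydroxymethyl member's equals the energy of an exchange on paper, in which the hydrogen member's reaction runs forwards and the hydroxymethyl member's backwards.

The step from B3LYP/def2-SVP to B3LYP-D3(BJ)/def2-SVP changes the reaction energy of the hydroxymethyl member by -10.6 kcal/mol and that of the hydrogen member by -7.5 kcal/mol; the difference reads -1.8 kcal/mol at B3LYP/def2-SVP and +1.3 kcal/mol at B3LYP-D3(BJ)/def2-SVP and so changes by 3.1 kcal/mol.

For 533 pairs from 315 reactions of the class, this change of level shifts a reaction energy by 8.9 kcal/mol and the difference within a pair by 1.1 kcal/mol, median sizes; in eight pairs out of ten the difference changes by at most 2.3 kcal/mol; a lower member is named at B3LYP/def2-SVP in 419 pairs; at B3LYP-D3(BJ)/def2-SVP that member stays lower in 364, gives way in 4, and the call is too close in 51; this pair is part of that count.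

Given a further pair from this class, take the difference as it stands at B3LYP/def2-SVP and use that value at B3LYP-D3(BJ)/def2-SVP: eight pairs out of ten stay within 2.3 kcal/mol; in 364 of the 419 ranked pairs the lower member stays the same; single reaction energies are shifted at least twice as much, 8.9 kcal/mol against 1.1 kcal/mol in the median; agreement between the two settings is counted; the accuracy of either level is a separate matter.

This pair's own difference changes by 3.1 kcal/mol between the two settings, outside the rule's 2.3 kcal/mol; at B3LYP/def2-SVP the lower reaction energy belongs to the hydrogen member, at B3LYP-D3(BJ)/def2-SVP to the hydroxymethyl member.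

How often such an estimate holds was counted on some computed cases of the class; for further cases it may hold less often.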